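`C[S:1]Cc1cc(F)cc(F)c1.CO[CH2:8][Br:7]`

The bond you have to make is S1-C8, the bond you have to break is C8-Br7, and both can be read from the drawing: `C[S:1]Cc1cc(F)cc(F)c1.CO[CH2:8][Br:7]>>CO[CH2:8][S@@+:1](C)Cc1cc(F)cc(F)c1.[Br-:7]`. The step drawn here, read from left to right, is a bimolecular alkylation of a sulfide by an alkyl halide to a sulfonium salt.

Let us walk through the structures together. Take the partner on the left, `C[S:1]Cc1cc(F)cc(F)c1`. Its sulfur S1 carries two carbon groups: a methyl group and a methylene that leads to a six-membered ring with two fluorine atoms on it. S1 has no formal charge there. Now take the second partner, `CO[CH2:8][Br:7]`. You see a small molecule: its carbon C8 carries two hydrogen atoms, the oxygen of a methoxy group and the bromine Br7. It is neutral as well.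

Now turn to the right-hand side of the arrow. There S1 carries three carbon groups and a formal positive charge, and C8 is the third of them, still with its methoxy group. Br7 stands alone as bromide, with a formal negative charge. So two neutral molecules give a pair of ions. Do you see which atom both changing bonds share? It is C8. The ring, its fluorine atoms and the methyl group on S1 appear unchanged on both sides.

The energies along the way are for the calculation to tell you. For all that follows, energies are given in electronic energy at B3LYP-D3(BJ)/ma-def2-SVP (with p functions on hydrogen) in a conductor-like polarizable continuum model of acetonitrile, unless something else is named, and a barrier is counted from the complex of the two partners; the geometries were optimised in that medium too. By bond order is meant the Wiberg bond order in the IAO basis.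

Now put your eye on the distance between S1 and C8 and on the bond C8-Br7. 26% into the stretch of the path in which the bonds change, the electronic energy at B3LYP-D3(BJ)/ma-def2-SVP (with p functions on hydrogen) in a conductor-like polarizable continuum model of acetonitrile stands at 5.5 kcal/mol above the complex of the two partners; S1-C8 is 3.01 Å long (bond order 0.07), C8-Br7 is 2.47 Å long (0.51).

Where does the transition state lie? The transition state comes at 53% of the stretch of the path in which the bonds change. And how does it look when you judge it by the bonds? Judged by how far the bond changes have come at the transition state, 52% on average (under 40% early, over 60% late), the transition state is central; the per cent of the stretch says where it lies on the way, which is another measure.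

How high is the barrier? The calculation gives a barrier of 7.2 kcal/mol in electronic energy above the complex of the two partners at B3LYP-D3(BJ)/ma-def2-SVP (with p functions on hydrogen) in a conductor-like polarizable continuum model of acetonitrile. Beside it stands a barrier of 11.5 kcal/mol in electronic energy above the complex of the two partners at ωB97M-V/def2-TZVP//B3LYP-D3(BJ)/ma-def2-SVP (with p functions on hydrogen) in a conductor-like polarizable continuum model of acetonitrile.

Along the path the bonds change in one stage.

Stay with S1-C8 and C8-Br7 and go on along the path. 100% into the stretch of the path in which the bonds change, the electronic energy at B3LYP-D3(BJ)/ma-def2-SVP (with p functions on hydrogen) in a conductor-like polarizable continuum model of acetonitrile stands at 1.5 kcal/mol above the complex of the two partners; S1-C8 is 2.00 Å long (bond order 0.79), C8-Br7 is 3.31 Å long (0.03). Note that the point at 100% of that stretch is not the path's end: its energy stands 5.3 kcal/mol above the minimum at the product end of the path. The step comes out with a reaction energy of -3.8 kcal/mol in electronic energy between the minima at the two ends of the path at B3LYP-D3(BJ)/ma-def2-SVP (with p functions on hydrogen) in a conductor-like polarizable continuum model of acetonitrile.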